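In `C/[C:9]([CH-:2][N+:4]#[C:1]C1CC1)=[N:3]\c1ccccc1>>C[c:9]1[cH:2][n:4][c:1](C2CC2)[n:3]1-c1ccccc1`, the one bond that has to be made is C1-N3, and the drawing shows none that has to be broken. Take the chain atom by atom. N3 is the imine nitrogen that carries the phenyl ring, and it is doubly bonded to C9, which bears the methyl group. C9 is joined to C2, the carbon with the formal negative charge. C2 is joined to N4, which has the formal positive charge and is triply bonded to C1, and C1 holds the cyclopropyl ring.

The step drawn here, read from left to right, is a ring closure of a C-imidoyl nitrile ylide to an imidazole.

The new bond between C1 and N3 ties the two ends of the chain into a five-membered ring. In the drawn product, C9-N3 drops to a single bond, C1-N4 drops to a double bond and C2-C9 rises to a double bond. The phenyl, methyl and cyclopropyl groups stay where they were, on N3, C9 and C1.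

The saddle point and the minima on both sides were optimised at B3LYP-D3(BJ)/def2-SVP, and every other level here is a single point on those geometries. Anyone who takes a barrier from a paper has a few plain questions. How high is the climb to this saddle point? How far does that number differ from level to level? And what does the reaction energy come to at each of them?

For what comes next, here the level is B3LYP-D3(BJ)/def2-SVP in the gas phase, energies are told in electronic energy and a barrier is measured from the minimum at the reactant end of the path, save where something else is named. The climb from the ylide to the saddle point comes out as a barrier of 1.6 kcal/mol at B3LYP-D3(BJ)/def2-SVP in the gas phase, in electronic energy, above the minimum at the reactant end of the path. Swapping the basis set in a single point gives a barrier of 1.7 kcal/mol at B3LYP-D3(BJ)/def2-TZVP//B3LYP-D3(BJ)/def2-SVP in the gas phase, in electronic energy, above the minimum at the reactant end of the path. The next single point swaps the method and keeps the basis set, and it returns a barrier of 1.6 kcal/mol at PBE0-D3(BJ)/def2-SVP//B3LYP-D3(BJ)/def2-SVP in the gas phase, in electronic energy, above the minimum at the reactant end of the path. The last one swaps method and basis set alike and gives a barrier of 1.9 kcal/mol at ωB97X-D/def2-TZVP//B3LYP-D3(BJ)/def2-SVP in the gas phase, in electronic energy, above the minimum at the reactant end of the path.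

Now the two ends of the path, the ylide and the imidazole. The calculation puts the ring closure at a reaction energy of -55.5 kcal/mol at B3LYP-D3(BJ)/def2-SVP in the gas phase, in electronic energy, between the minima at the two ends of the path. The single point with the swapped basis set brings a reaction energy of -52.5 kcal/mol at B3LYP-D3(BJ)/def2-TZVP//B3LYP-D3(BJ)/def2-SVP in the gas phase, in electronic energy, between the minima at the two ends of the path. With the swapped method on the original basis set, the figure is a reaction energy of -62.5 kcal/mol at PBE0-D3(BJ)/def2-SVP//B3LYP-D3(BJ)/def2-SVP in the gas phase, in electronic energy, between the minima at the two ends of the path. With both swapped, it is a reaction energy of -61.2 kcal/mol at ωB97X-D/def2-TZVP//B3LYP-D3(BJ)/def2-SVP in the gas phase, in electronic energy, between the minima at the two ends of the path.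

That leaves each single point set against the level of the geometry, in the same order. From B3LYP-D3(BJ)/def2-SVP to B3LYP-D3(BJ)/def2-TZVP//B3LYP-D3(BJ)/def2-SVP the barrier, counted from the minimum at the reactant end of the path, moves by 0.1 kcal/mol: the two values count as about the same; both barriers are in electronic energy in the gas phase. For the swapped method, from B3LYP-D3(BJ)/def2-SVP to PBE0-D3(BJ)/def2-SVP//B3LYP-D3(BJ)/def2-SVP the barrier, counted from the minimum at the reactant end of the path, moves by 0.0 kcal/mol: the two values count as about the same; both barriers are in electronic energy in the gas phase. For the last pair, from B3LYP-D3(BJ)/def2-SVP to ωB97X-D/def2-TZVP//B3LYP-D3(BJ)/def2-SVP the barrier, counted from the minimum at the reactant end of the path, moves by 0.3 kcal/mol: the two values count as about the same; both barriers are in electronic energy in the gas phase.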